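`C1CC1[N+:6](=[CH2:8])[O-:5].C1C[CH:2]=[CH:9]1`

Notes on the pair, reading the drawings first. The dipole has a bare methylene end at C8, O5 at its other end, and the varied group on the middle atom N6. The cyclopropyl member starts from `C=[N+]([O-])C1CC1`, the phenyl member from `C=[N+]([O-])c1ccccc1`. Both meet `[CH:2]1=[CH:9]CC1`, whose alkene carbons C2 and C9 sit in a four-membered ring. The cyclopropyl reaction as drawn is `C1CC1[N+:6](=[CH2:8])[O-:5].C1C[CH:2]=[CH:9]1>>C1CC1[N:6]1[CH2:8][C@H:9]2CC[C@H:2]2[O:5]1`. Two bonds form, C8-C9 and O5-C2, while C8-N6 and C9-C2 each drop to a single bond. The product has a five-membered ring fused to the four-membered one. N6 forms no new bond itself, but the varied group stands right next to C8 and O5, and both of those atoms do.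

The forecaster reasoned that phenyl on N6 would be conjugated with the dipole and would stabilise it before any reaction. It argued that this conjugation would weaken the main orbital interaction with the alkene, and that pyramidalising N6 would cost the phenyl member that conjugation. The forecaster thought a cyclopropyl group would leave the dipole reactive toward the alkene, with no such conjugation to give up. The forecaster expected the cyclopropyl member to have the lower barrier, and it guessed a figure for the gap.

The level is ωB97M-V/def2-TZVP//B3LYP-D3(BJ)/def2-SVP in the gas phase, the energies are given in electronic energy and a barrier is counted from the separated molecules, unless something else is named. Each member's transition state is the endo one; the exo paths are not compared here. On the order of the two barriers, the blind forecast that the cyclopropyl member would have the lower barrier does not hold: the barrier in electronic energy above the separated molecules at ωB97M-V/def2-TZVP//B3LYP-D3(BJ)/def2-SVP in the gas phase for the cyclopropyl member, 14.8 kcal/mol, is higher than that for the phenyl member, 10.0 kcal/mol. The blind forecast of 2.0 kcal/mol for the gap by which the cyclopropyl member would lie below the other, both barriers taken in electronic energy above the separated molecules at ωB97M-V/def2-TZVP//B3LYP-D3(BJ)/def2-SVP in the gas phase, came out 6.8 kcal/mol too large. Going from phenyl to cyclopropyl on N6, the barrier in electronic energy above the separated molecules at ωB97M-V/def2-TZVP//B3LYP-D3(BJ)/def2-SVP in the gas phase of the cyclopropyl member lies 4.8 kcal/mol above that of the phenyl member.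

Now the saddle points. For how far the bonds have come, the bond orders are of Wiberg's kind, in the IAO basis, at B3LYP-D3(BJ)/def2-SVP. The transition state is early in both members.

The varied group stands next to C8. The bond to ask about next is C8-C9. In the optimised structures, C8-C9 at the transition state of the phenyl member, 2.19 Å, is longer than that bond at the transition state of the cyclopropyl member, 2.09 Å. As for bond order, the share of its change in bond order that C8-C9 has made at the transition state of the phenyl member, 36%, is smaller than that at the transition state of the cyclopropyl member, 43%.

Then the other end of the dipole, O5, and its new bond to C2. The two structures show O5-C2 measuring 2.25 Å at the transition state of the phenyl member and O5-C2 measuring 2.22 Å at the transition state of the cyclopropyl member. The share of its change in bond order that O5-C2 has made at the transition state of the phenyl member, 28%, and that at the transition state of the cyclopropyl member, 32%, are about the same.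

At the product end of the step, the reaction energy in electronic energy between the separate, relaxed molecules of the two sides at ωB97M-V/def2-TZVP//B3LYP-D3(BJ)/def2-SVP in the gas phase for the phenyl member, -47.0 kcal/mol, is lower than that for the cyclopropyl member, -43.7 kcal/mol. Also for these notes, the barrier in electronic energy above the separated molecules at B3LYP-D3(BJ)/def2-SVP in the gas phase for the cyclopropyl member, 9.0 kcal/mol, is higher than that for the phenyl member, 3.7 kcal/mol.

And the distance at the transition state: how does it go with the barrier here?

In this pair the lower barrier in electronic energy above the separated molecules at ωB97M-V/def2-TZVP//B3LYP-D3(BJ)/def2-SVP in the gas phase goes with the longer C8-C9 distance at the transition state.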